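`O=C[C:2]([CH:1]=[CH2:3])=[CH2:8].c1ccc([CH:5]=[S:9])cc1`

Study notes, one swap: the group on C2 of the diene. In one member C2 carries a formyl group, in the other a methyl group, and every other atom stays as it was. The formyl member runs `O=C[C:2]([CH:1]=[CH2:3])=[CH2:8].c1ccc([CH:5]=[S:9])cc1>>O=C[C:2]1=[CH:1][CH2:3][S:9][C@@H:5](c2ccccc2)[CH2:8]1`; the methyl member runs `C[C:2]([CH:1]=[CH2:3])=[CH2:8].c1ccc([CH:5]=[S:9])cc1>>C[C:2]1=[CH:1][CH2:3][S:9][C@H:5](c2ccccc2)[CH2:8]1`. The partner is the same in both, `[S:9]=[CH:5]c1ccccc1`, and it brings the carbon-sulfur double bond C5-S9 to the diene ends C8 and C3.

Reading the drawings: C8-C5 forms and C3-S9 forms, so a six-membered ring closes through C2, C1, C3, S9, C5 and C8. C5-S9 drops to a single bond. C1-C3 drops to a single bond, C8-C2 drops to a single bond, and C2-C1 rises to a double bond, the one double bond in the new ring.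

Where does the swapped group sit? On C2, an atom that gains no new bond to the partner, though its bonds to C8 and C1 both change order. C2 stands right next to C8, one of the two diene atoms that picks up a new bond, and two bonds away from C3, the other one.

Open questions: how high is the barrier in each member? Does the swap show up at C8-C5, the new bond beside the swapped group? Does it reach C3-S9? How do the two members compare in where the step ends?

For the energies below, unless the sentence names something else, read every energy as electronic energy at ωB97M-V/def2-TZVP on geometries from B3LYP-D3(BJ)/def2-SVP in the gas phase and every barrier as measured from the separated molecules. The members are compared by their exo transition states, and the endo ones are left out. In the calculation, going from the formyl member to the methyl member raises the barrier in electronic energy above the separated molecules at ωB97M-V/def2-TZVP//B3LYP-D3(BJ)/def2-SVP in the gas phase by 2.2 kcal/mol, from 8.2 kcal/mol to 10.4 kcal/mol.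

Next, each saddle point, bond by bond. Start with C8-C5, on the atom beside C2. The optimised structures show C8-C5 at 2.35 Å at the transition state of the formyl member and C8-C5 at 2.32 Å at the transition state of the methyl member. Then C3-S9, the new bond at the other diene end. C3-S9 at the transition state of the methyl member, 2.39 Å, is shorter than that bond at the transition state of the formyl member, 2.43 Å.

For the progress of each bond, note that the bond orders are of Wiberg's kind, in the IAO basis, at B3LYP-D3(BJ)/def2-SVP. How far has each new bond come in the one member against the other? The two members are about the same in the share of its change in bond order that C8-C5 has made and the share of its change in bond order that C3-S9 has made, all at the transition state. And the position of the saddle point along the path? The transition state is early in both members.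

Now the other end of the path, where the new ring is in place. As computed, the reaction energy in electronic energy between the separate, relaxed molecules of the two sides at ωB97M-V/def2-TZVP//B3LYP-D3(BJ)/def2-SVP in the gas phase for the methyl member, -40.1 kcal/mol, is higher than that for the formyl member, -44.0 kcal/mol.

A second reading of the barriers: the barrier in electronic energy above the separated molecules at B3LYP-D3(BJ)/def2-SVP in the gas phase for the formyl member, 2.7 kcal/mol, is lower than that for the methyl member, 4.8 kcal/mol.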